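Let's start with what is on the board: `O=[C:4]1[CH:1]=[C:7](c2ccncc2)[C@@H:8]1Cl>>O=[C:4]=[CH:1]/[C:7](c1ccncc1)=[CH:8]\Cl`. On the left we have a four-membered ring with a carbonyl group in it. C4 carries the carbonyl oxygen, C7 carries a pyridyl group, and C8 carries chlorine and a hydrogen. C1 has its own hydrogen and is drawn double-bonded to C7. Reading across to the right, C4-C8 breaks. C4-C1 rises to a double bond, C7-C8 rises to a double bond, and C1-C7 drops to a single bond. The step drawn here, read from left to right, is an electrocyclic ring opening of a cyclobutenone to a vinylketene.

What should we look for before any number? From the structures alone, the barrier should be set by the opening of the ring and by the twist that brings the C8 substituents into conjugation. The forecaster reasoned that chlorine should rotate outward and lend its lone pairs to the developing pi system, but it mistook the direction, which is inward in this step, since the drawn product has chlorine cis to C1. It reasoned that the pyridyl group should stabilise the transition state without changing the mechanism. The forecaster expected a barrier a little under that of the unsubstituted ring.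

Then there are the two ends of the step. The forecaster reasoned that the gain from opening the ring would be balanced by the cost of a ketene carbonyl. It expected the longer conjugated chain and the chlorine on a doubly bonded carbon to pull the product down. It concluded that the product would still end above the reactant.

Now we want a number for the climb. Energies are given in electronic energy at ωB97M-V/def2-TZVP//B3LYP-D3(BJ)/def2-SVP in the gas phase, unless something else is named, and a barrier is counted from the reactant at its lowest located minimum. For this saddle point the calculation gives a barrier in electronic energy above the reactant at its lowest located minimum at ωB97M-V/def2-TZVP//B3LYP-D3(BJ)/def2-SVP in the gas phase that comes to 34.5 kcal/mol. The blind forecast of 27.0 kcal/mol for the barrier in electronic energy above the reactant at its lowest located minimum at ωB97M-V/def2-TZVP//B3LYP-D3(BJ)/def2-SVP in the gas phase was 7.5 kcal/mol too low.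

Where does the count begin? The path offers a starting point of its own. From there we read a barrier in electronic energy above the minimum at the reactant end of the path at ωB97M-V/def2-TZVP//B3LYP-D3(BJ)/def2-SVP in the gas phase that comes to 34.5 kcal/mol.

Next we keep the geometries and change the method. On the geometries optimised at B3LYP-D3(BJ)/def2-SVP, the saddle point's and those of the minima on both sides, the barrier in electronic energy above the reactant at its lowest located minimum in the gas phase comes to 32.4 kcal/mol at B3LYP-D3(BJ)/def2-SVP, 30.4 kcal/mol at B3LYP-D3(BJ)/def2-TZVP, 35.4 kcal/mol at ωB97X-D/def2-TZVP and 34.5 kcal/mol at ωB97M-V/def2-TZVP. Two of those changes we write out on the board. In electronic energy in the gas phase, the change from B3LYP-D3(BJ)/def2-SVP to B3LYP-D3(BJ)/def2-TZVP//B3LYP-D3(BJ)/def2-SVP lowers the barrier, counted from the reactant at its lowest located minimum, by 2.0 kcal/mol. In electronic energy in the gas phase, the change from B3LYP-D3(BJ)/def2-SVP to ωB97X-D/def2-TZVP//B3LYP-D3(BJ)/def2-SVP raises the barrier, counted from the reactant at its lowest located minimum, by 3.0 kcal/mol.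

Where does the step lead? The path ends with a reaction energy in electronic energy between the minima at the two ends of the path at ωB97M-V/def2-TZVP//B3LYP-D3(BJ)/def2-SVP in the gas phase that comes to -0.7 kcal/mol. The same two ends show a reaction energy in electronic energy between the minima at the two ends of the path at B3LYP-D3(BJ)/def2-SVP in the gas phase that comes to -2.4 kcal/mol. The relaxed molecules give a reaction energy in electronic energy between the separate, relaxed molecules of the two sides at ωB97M-V/def2-TZVP//B3LYP-D3(BJ)/def2-SVP in the gas phase that comes to -0.8 kcal/mol. The blind forecast of 3.0 kcal/mol for the reaction energy in electronic energy between the separate, relaxed molecules of the two sides at ωB97M-V/def2-TZVP//B3LYP-D3(BJ)/def2-SVP in the gas phase was 3.8 kcal/mol too high.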